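`Cl[C:3]([CH:7]=[CH2:5])=[CH2:4].CN(C)C(=O)[CH:6]=[CH2:9]`

Let me start with what stays put. Both reactions use the same partner, `[CH2:9]=[CH:6]C(=O)N(C)C`, with its dimethylamide group on C6. Both dienes carry the chain C4, C3, C7, C5. In both, C5-C9 forms and C4-C6 forms. C3-C4 drops to a single bond, C5-C7 drops to a single bond, C9-C6 drops to a single bond, and C7-C3 rises to a double bond. Two bonds form, and a six-membered ring closes.

One thing differs. It is the group on C3: chloro in `[CH2:5]=[CH:7][C:3](=[CH2:4])Cl`, methyl in `[CH2:5]=[CH:7][C:3](=[CH2:4])C`. I place that group now. C3 is a reacting atom. Its bond to C4 and its bond to C7 both change order. It takes no new bond to the partner. C4 is its neighbour, and C4 forms a new bond. C5 sits two bonds away from C3.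

I write down what is open. What does swapping methyl for chloro do to the barrier? Does the swap show at C4-C6, next door, or at C5-C9, across the diene? Does the end of the step shift too?

The barrier comes first, and I fix the convention for it. The level is ωB97M-V/def2-TZVP//B3LYP-D3(BJ)/def2-SVP in the gas phase and the energies are given in electronic energy, unless something else is named; a barrier is counted from the separated molecules. Now the swap itself. Going from the methyl member to the chloro member lowers the barrier in electronic energy above the separated molecules at ωB97M-V/def2-TZVP//B3LYP-D3(BJ)/def2-SVP in the gas phase by 1.7 kcal/mol, from 17.4 kcal/mol to 15.7 kcal/mol.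

Next I look at each transition state. The new bond beside the group is C4-C6, and the other new bond is C5-C9. I take the chloro member to start. C5-C9 at the transition state of the chloro member, 2.11 Å, is shorter than C4-C6, 2.41 Å. Now the methyl member. C4-C6 at the transition state of the methyl member, 2.43 Å, is longer than C5-C9, 2.09 Å.

Lengths are one measure. Bond orders are the other, and the bond orders are of Wiberg's kind, in the IAO basis, at B3LYP-D3(BJ)/def2-SVP. How far have the new bonds come in each member, and how evenly? The two members are about the same in the C5-C9 distance, the C4-C6 distance, the mean share of their change in bond order that the two forming bonds have made and the synchronicity, all at the transition state. Where do the two members stand along the path? The transition state is early in both members.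

Now I go to the end of the step. The chloro product is `CN(C)C(=O)[C@@H]1CCC=C(Cl)C1`, and the methyl product is `CC1=CCC[C@H](C(=O)N(C)C)C1`. What energy separates the two sides of each reaction? The reaction energy in electronic energy between the separate, relaxed molecules of the two sides at ωB97M-V/def2-TZVP//B3LYP-D3(BJ)/def2-SVP in the gas phase for the chloro member, -49.0 kcal/mol, is lower than that for the methyl member, -47.8 kcal/mol.

Last, I go back to the two barriers and read them from the method that made the geometries. The barrier in electronic energy above the separated molecules at B3LYP-D3(BJ)/def2-SVP in the gas phase for the methyl member, 10.7 kcal/mol, is higher than that for the chloro member, 9.4 kcal/mol.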